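`N[C:5](=O)[O:8]/[CH:3]=[O+:2]\[NH-:7]`

Two bonds carry this rearrangement. N7-C5 forms and C5-O8 breaks. In the labelled reactant `N[C:5](=O)[O:8]/[CH:3]=[O+:2]\[NH-:7]` the carbamoyl carbon C5 is bonded to O8, O8 to C3, C3 to O2, and O2 to N7. N7 bears a formal negative charge and O2 a formal positive one. In the product `N[C:5](=O)[NH:7][O:2][CH:3]=[O:8]` the carbamoyl group stands on N7, both formal charges are gone, and O8 is left as the oxygen of a formyl group.

What else must change in the drawing? C3-O8, single in the reactant, rises to a double bond. C3-O2, double in the reactant, drops to a single bond. The amino group and the carbonyl oxygen on C5 are drawn alike on both sides of the arrow.

What shape does the transfer take? N7, O2, C3, O8 and C5 are linked in a chain, so joining N7 to C5 closes a ring of five atoms at the transition state. C5 is handed from one end of this chain to the other within one molecule.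

Three things are open. Does the transfer run through an intermediate? Where on the path does the transition state lie? How high is the climb to it?

Some conventions are needed for the answers. For the energies, the level is B3LYP-D3(BJ)/def2-SVP in the gas phase and the energies are given in electronic energy, unless something else is named; a barrier is counted from the minimum at the reactant end of the path. For the bonds, by bond order is meant the Wiberg bond order in the IAO basis, by charge the IAO charge.

On the question of an intermediate, the calculation finds that the path has a single stage.

On the place of the saddle point, the calculation finds that the transition state lies at 26% of the stretch of the path in which the bonds change. In addition, judged by how far the bond changes have come, the transition state is early.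

How do the two bonds at C5 look at that place? The things to watch are the distance from N7 to C5 and the state of the bond from C5 to O8. According to the calculation, 26% into the stretch of the path in which the bonds change, the electronic energy at B3LYP-D3(BJ)/def2-SVP in the gas phase stands at 11.6 kcal/mol above the minimum at the reactant end of the path; N7-C5 is 2.46 Å long (bond order 0.17), C5-O8 is 1.56 Å long (0.66).

How high is the climb, then? The calculation gives a barrier of 11.6 kcal/mol in electronic energy above the minimum at the reactant end of the path at B3LYP-D3(BJ)/def2-SVP in the gas phase. On the same geometries the calculation gives a barrier of 8.9 kcal/mol in electronic energy above the minimum at the reactant end of the path at ωB97M-V/def2-TZVP//B3LYP-D3(BJ)/def2-SVP in the gas phase.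

Where along the path does each of the two bonds reach its midpoint? For the bond that is made, the calculation finds that N7-C5 is half changed at 54% of the stretch of the path in which the bonds change. For the bond that is given up, C5-O8 is half changed at 43% of that stretch.

What remains is the far side of the saddle point. There the same two distances at C5 are worth a second look, and so is the energy relative to the starting minimum. According to the calculation, 76% into the stretch of the path in which the bonds change, the electronic energy at B3LYP-D3(BJ)/def2-SVP in the gas phase stands at -23.1 kcal/mol above the minimum at the reactant end of the path; N7-C5 is 1.72 Å long (bond order 0.77), C5-O8 is 2.01 Å long (0.15).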